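`FC(F)(F)[C:8]([CH:6]=[CH2:7])=[CH2:5].C[N:4]=[O:3]>>C[N:4]1[CH2:7][CH:6]=[C:8](C(F)(F)F)[CH2:5][O:3]1`

`C[C:8]([CH:6]=[CH2:7])=[CH2:5].C[N:4]=[O:3]>>C[C:8]1=[CH:6][CH2:7][N:4](C)[O:3][CH2:5]1`

The two reactions shown share their class: either one, taken from left to right as drawn, is a hetero-Diels-Alder reaction of a diene with a heterodienophile.

Both reactions use the same nitroso partner, with a methyl group on N4 and a double bond between N4 and O3, and both close the same kind of six-membered ring, running N4, C7, C6, C8, C5, O3. The left-hand side of each reaction holds two separate molecules: that partner and a diene with double bonds between C5 and C8 and between C6 and C7. The right-hand side holds one molecule, the ring. Two bonds are new on the right in both reactions: C7-N4 forms, and C5-O3 forms. C7-C6 drops to a single bond. C8-C5 drops to a single bond. N4-O3 drops to a single bond. C6-C8 rises to a double bond. One group is changed: the trifluoromethyl member has a trifluoromethyl group on C8, and the methyl member has a methyl group there. On both sides of each reaction that group stands directly on C8, an atom whose bonds change. C8 is next to C5, which carries the new bond to O3, and two bonds from C7, which carries the new bond to N4.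

Either member's reaction energy is a difference between the separate, relaxed molecules of the two sides: right-hand side less left-hand side; the same structures, those optimised in the gas phase, are used in both media; two reaction energies within 1.0 kcal/mol of each other are too close to call; otherwise the more negative one is named as the lower; only the medium changes; the reaction energies stay electronic and at B3LYP-D3(BJ)/def2-SVP.

The trifluoromethyl member's reaction energy in the gas phase amounts to -39.2 kcal/mol, the methyl member's to -37.2 kcal/mol: a difference of 2.0 kcal/mol, and the trifluoromethyl member lies lower.

In a conductor-like polarizable continuum model of toluene the reaction energy of the trifluoromethyl member is -38.3 kcal/mol and that of the methyl member -36.4 kcal/mol; the difference comes to 1.9 kcal/mol, and the lower value belongs to the trifluoromethyl member.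

On paper, the methyl member's reaction forwards and the trifluoromethyl member's backwards add up to an exchange, whose energy is the methyl member's reaction energy less the trifluoromethyl member's.

From the gas phase to the conductor-like model of toluene, +0.9 kcal/mol is the shift of the trifluoromethyl member's reaction energy and +0.8 kcal/mol that of the methyl member's; that takes the difference from +2.0 kcal/mol to +1.9 kcal/mol: a change of 0.1 kcal/mol.

For 479 pairs from 470 reactions of the class, one reaction energy shifts by 1.1 kcal/mol and a pair's difference by 0.3 kcal/mol (median sizes); in eight pairs out of ten the difference changes by 0.7 kcal/mol at most; a lower member can be named in the gas phase in 337 pairs: in the conductor-like model of toluene the same member is lower in 324, the other in none, and the call is too close in 13; this pair was itself counted.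

If a further pair from the class is to be judged, take the difference in the conductor-like model of toluene to be its value in the gas phase: within 0.7 kcal/mol of that value eight times out of ten; of the 337 ranked pairs the ranking survives in 324; the 0.3 kcal/mol of a difference compares with 1.1 kcal/mol for a reaction energy on its own: at least double; the counts compare one setting with the other and give no verdict on the continuum model.

Held against that rule, this pair's difference changes by 0.1 kcal/mol, within the rule's 0.7 kcal/mol; the ranking is the same both times: the trifluoromethyl member lies lower in the gas phase and in the conductor-like model of toluene.

How often such an estimate holds was counted on some computed cases of the class; for further cases it may hold less often.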